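How high is the barrier for this amide to turn? The answer starts with the drawing: `C[C:5](C(=O)Nc1ccc(-c2cccc3onc(N)c23)cc1)([CH3:4])[C:6](=[O:2])[NH:3][c:7]1ccc(F)cc1`. What happens here is a rotation about the bond from carbon to nitrogen in an N-aryl amide. Begin at C6, the carbonyl carbon, which holds O2 by a double bond and is bonded to N3 on one side and C5 on the other. N3 carries H3 and C7, and C7 belongs to a benzene ring with a fluorine on the opposite carbon. C5 is a quaternary carbon bearing methyl groups, C4 among them, and it also holds the carbonyl of another amide. That amide's nitrogen leads to a benzene ring, which carries a fused unit of a benzene ring and an isoxazole ring with an amino group. The part that moves is C6-N3, with H3 and the fluorinated ring riding on its nitrogen end, and O2 and C5 sitting on its carbon end. OrbMol v2 (a neural network potential) gave energies and structures. The drawing leaves several things open. Which group on N3 faces O2 at each end of the turn? How far do the torsions travel? Does C6-N3 change its length on the way? Does N3 keep its shape? Do the neighbouring groups stay still, or do they join in? And what does the climb cost?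

Take the ends first. In the form it leaves C7 stands on the side of O2, and in the form it reaches H3 does. Now follow the torsions that carry the turn. At the saddle point the torsion O2-C6-N3-H3 comes to 77°; it is about -175° in the form it leaves and about -5° in the form it reaches. The torsion angle O2-C6-N3-C7 is about -30° in the form it leaves, -54° in the transition state and about -165° in the form it reaches. At the saddle point C7 and H3 straddle the carbonyl plane and lean toward O2. Now the bond lengths. C6-N3 is 1.37 Å in the form it leaves, 1.44 Å in the transition state and 1.37 Å in the form it reaches. C6-O2 runs from 1.21 Å in the form it leaves to 1.20 Å at the saddle point and to 1.22 Å in the form it reaches. Keep your eye on the atom at the pivot. In the form it leaves the total of the bond angles around N3 is 352°, at the transition state about 340°, in the form it reaches 358°. Then look to the neighbours. A turn about C5-C6 comes with the motion. The torsion angle C4-C5-C6-O2 moves from about -125° through -126° in the transition state to about -90°. The group joined through N3-C7 turns as well.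

All these shapes come from one calculation. OrbMol v2 approximates ωB97M-V in def2-TZVPD. Now for your question. Barriers count from the first minimum, in gas-phase electronic energy, where nothing else is named. The turn passes over a saddle point 13.7 kcal/mol above the start in electronic energy, and the thermal correction gives a free energy barrier of 12.7 kcal/mol at 298 K and one atmosphere (low modes after Grimme). The path began from a single initial conformer. The profile also holds a return barrier of 10.9 kcal/mol in electronic energy. The end lies 2.8 kcal/mol above the start in electronic energy. The free energy of the step at 298 K comes to 2.1 kcal/mol. One last point concerns the route itself. Only one of the two paths over the top was computed.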